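Question: for the fragmentation `C#CC(=C)[CH:8]([C:5]#C)[OH:3]>>[H]/[O+:3]=[C-:8]\C(=C)C#C.C#[CH:5]`, how high is the barrier, how long are the breaking bonds at the saddle point, and where on the path does the transition state lie?

On seeing the structures, the forecaster thought of an alpha elimination that would leave a carbene. The reactant `C#CC(=C)[CH:8]([C:5]#C)[OH:3]` carries on C8 a hydroxyl group through O3, the hydrogen H8, an ethynyl group through C5, and the enyne substituent. In the products, `C#[CH:5]` holds both C5 and H8, and `[H]/[O+:3]=[C-:8]\C(=C)C#C` keeps C8 with only two substituents. C8-C5 breaks, C8-H8 breaks, and C5-H8 forms. The three reacting atoms C8, C5 and H8 close a ring of three atoms at the transition state.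

The forecaster reasoned that a carbon-carbon single bond and a carbon-hydrogen bond would be traded for one new alkyne carbon-hydrogen bond and a carbene lone pair. It reasoned that the hydroxyl group and the conjugated enyne on C8 should stabilise the emerging carbene by donating electron density into its empty orbital. It argued that the departing acetylenic carbon would tolerate accepting the hydrogen because alkyne carbon-hydrogen bonds were strong and the triple bond would be preserved. In the forecaster's view, neither effect would remove the cost of making a carbene through a three-centre hydrogen transfer. The forecaster concluded that the barrier should lie in the range it thought typical of concerted alpha eliminations. The forecaster expected a markedly endothermic step, so the transition state should look like the products. It pictured a late transition state, in which C8-C5 would be largely broken and stretched. The forecaster expected C8-H8 to be on its way to cleavage and lengthened, while C5-H8 would already be forming.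

Now the geometry, starting with the carbon-carbon bond. The optimised reactant has C8-C5 at 1.47 Å at the reactant end of the path, and at the saddle point the calculation finds C8-C5 at 2.31 Å at the transition state. On this distance, the forecast of 2.20 Å for C8-C5 came out 0.11 Å too short, which counts as a hit. The next bond to ask about is the one from C8 to the migrating hydrogen. It starts with C8-H8 at 1.10 Å at the reactant end of the path, and the saddle point shows C8-H8 at 1.25 Å at the transition state. The forecast of 1.45 Å for C8-H8 came out 0.20 Å too long. The new bond stands beside it: C8-H8 at the transition state, 1.25 Å, is shorter than C5-H8, 1.41 Å. The saddle point is marked by a single imaginary frequency of 1361i cm-1, and of the stretching of the three forming and breaking bonds in the imaginary mode, C5-H8 makes up 71%.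

How high does the saddle point lie? For the energies, the level is ωB97M-V/def2-TZVP//B3LYP-D3(BJ)/def2-SVP in the gas phase and the energies are given in electronic energy, unless something else is named; a barrier is counted from the minimum at the reactant end of the path. Across the three functionals, on the geometries optimised at B3LYP-D3(BJ)/def2-SVP, the saddle point's and those of the minima on both sides, the barrier in electronic energy above the minimum at the reactant end of the path in the gas phase comes to 83.7 kcal/mol at B3LYP-D3(BJ)/def2-SVP, 90.3 kcal/mol at M06-2X/def2-TZVP and 88.5 kcal/mol at ωB97M-V/def2-TZVP. As to the height of the climb, the blind forecast of 65.0 kcal/mol for the barrier in electronic energy above the minimum at the reactant end of the path at ωB97M-V/def2-TZVP//B3LYP-D3(BJ)/def2-SVP in the gas phase came out 23.5 kcal/mol too low.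

What remains is the place of the transition state on the path, which is read from the bond orders. Here charges are IAO charges and bond orders are Wiberg bond orders in the IAO basis, at B3LYP-D3(BJ)/def2-SVP. For the carbon-carbon bond, C8-C5 stands at 65% of its change in bond order at the transition state. For the hydrogen's old bond, C8-H8 stands at 40% of its change in bond order, and for its new one, C5-H8 stands at 40% of its change in bond order. Over all of them, on average the three forming and breaking bonds stand at 48% of their change in bond order. Concerning the position, the blind forecast that the transition state would be late does not hold: this is a central transition state.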